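Five atoms form the ring in which the bonds change, and the reaction as drawn names them: `C[N:8]=[N+:2]=[N-:7].Clc1cccc(C[C:9]#[CH:6])c1>>C[n:8]1[n:2][n:7][c:9](Cc2cccc(Cl)c2)[cH:6]1`. N8, N2 and N7 make up the chain of three nitrogens, with a formal positive charge on N2 and a formal negative charge on N7. N8 carries the methyl group. C9 and C6 are the two ends of the triple bond: C6 bears its hydrogen, and C9 bears the methylene link to the chlorinated benzene ring. Two new bonds close the ring, N8-C6 and N7-C9, and N2 takes part in neither of them. The step drawn here, read from left to right, is a 1,3-dipolar cycloaddition of an azide to an alkyne.

How high is the saddle point on the way to this ring? For all that follows, unless the sentence names something else, read every energy as electronic energy at ωB97M-V/def2-TZVP on geometries from B3LYP-D3(BJ)/def2-SVP in the gas phase and every barrier as measured from the separated molecules. The ring closure has a barrier of 19.8 kcal/mol above the separated molecules, in electronic energy at ωB97M-V/def2-TZVP//B3LYP-D3(BJ)/def2-SVP in the gas phase.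

Where else can the count begin? The same saddle point has a barrier of 22.9 kcal/mol above the complex of the two partners, in electronic energy at ωB97M-V/def2-TZVP//B3LYP-D3(BJ)/def2-SVP in the gas phase.

How far apart do the two zeros lie on the level of the geometries themselves? Counted from the complex of the two partners the barrier in electronic energy at B3LYP-D3(BJ)/def2-SVP in the gas phase is 4.5 kcal/mol higher than counted from the separated molecules. Keep basis-set superposition in mind: with a double-zeta basis, partners that sit close use each other's basis functions, so the complex and the saddle point both come out a few kcal/mol too low relative to the separated molecules.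

The next question leaves the zero alone and keeps the structures as they are. What does each level of theory give for this one saddle point? With the saddle point and the minima on both sides kept as optimised at B3LYP-D3(BJ)/def2-SVP, the barrier in electronic energy above the separated molecules in the gas phase comes to 14.2 kcal/mol at B3LYP-D3(BJ)/def2-SVP, 18.4 kcal/mol at B3LYP/6-31G(d), 22.3 kcal/mol at M06-2X/def2-TZVP, 18.1 kcal/mol at ωB97X-D/def2-SVP and 19.8 kcal/mol at ωB97M-V/def2-TZVP.

How far does each level stand from the one that produced the geometries? Three comparisons answer this, taken one at a time. From B3LYP-D3(BJ)/def2-SVP to B3LYP/6-31G(d)//B3LYP-D3(BJ)/def2-SVP the barrier, counted from the separated molecules, rises by 4.2 kcal/mol; both barriers are in electronic energy in the gas phase. Next to it, from B3LYP-D3(BJ)/def2-SVP to ωB97X-D/def2-SVP//B3LYP-D3(BJ)/def2-SVP the barrier, counted from the separated molecules, rises by 3.9 kcal/mol; both barriers are in electronic energy in the gas phase. And for the third, from B3LYP-D3(BJ)/def2-SVP to M06-2X/def2-TZVP//B3LYP-D3(BJ)/def2-SVP the barrier, counted from the separated molecules, rises by 8.1 kcal/mol; both barriers are in electronic energy in the gas phase.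

Where does the step lead? Its end is the product `C[n:8]1[cH:6][c:9](Cc2cccc(Cl)c2)[n:7][n:2]1`, a ring of five atoms with three nitrogens in a row and two carbons, in which the methyl group stays on N8 and C6 keeps its hydrogen. The step has a reaction energy that comes to -71.5 kcal/mol between the minima at the two ends of the path, in electronic energy at B3LYP-D3(BJ)/def2-SVP in the gas phase. The ring closure has a reaction energy that comes to -73.3 kcal/mol between the minima at the two ends of the path, in electronic energy at ωB97M-V/def2-TZVP//B3LYP-D3(BJ)/def2-SVP in the gas phase.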